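`C[C:5]1=[CH:7]C[CH:3]=[CH:1]1.O=C[CH:9]=[CH2:4]`

The bonds change within a ring of six reacting atoms at the saddle point: C7, C5, C1 and C3 from one molecule, C4 and C9 from the other. The first four are the two conjugated double bonds of the diene `C[C:5]1=[CH:7]C[CH:3]=[CH:1]1`, a five-membered carbocycle that carries a methyl group on C5. The other two are the carbon-carbon double bond of the dienophile `[CH2:4]=[CH:9]C=O`, in which C9 bears the aldehyde group and C4 is the methylene end. With labels the step is `C[C:5]1=[CH:7]C[CH:3]=[CH:1]1.O=C[CH:9]=[CH2:4]>>C[C:5]1=[CH:1][C@H:3]2C[C@@H:7]1[C@H:9](C=O)[CH2:4]2`.

Reading the drawn structures forward, two bonds form. C7-C9 forms between the ring carbon next to the methyl-bearing C5 and the aldehyde-bearing carbon. C3-C4 forms between the other diene terminus and the methylene end. Inside the diene, C7-C5 drops to a single bond and C1-C3 drops to a single bond, while C5-C1 rises to a double bond. In the dienophile, C9-C4 drops to a single bond. The unlabelled methylene group of the carbocycle becomes a one-carbon bridge, so the product `CC1=C[C@@H]2C[C@@H](C=O)[C@H]1C2` is bicyclic, with the methyl group on its remaining double bond. The saddle point located for this step is the exo one, with the dienophile s-cis. Its geometry, and those of the minima on both sides, were optimised at B3LYP-D3(BJ)/def2-SVP in the gas phase; every other level enters as a single point on those structures.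

How high is the barrier at the geometry's own level? What does each of the other levels make of the same structures, and by how much does each differ from the first? A convention is needed before any energy: barriers are counted from the separated molecules; unless something else is named they are given in electronic energy, in the gas phase, at B3LYP-D3(BJ)/def2-SVP.

For the barriers, keeping the structures of the saddle point and of the minima on both sides as B3LYP-D3(BJ)/def2-SVP gave them, the barrier in electronic energy above the separated molecules in the gas phase is 6.5 kcal/mol at B3LYP-D3(BJ)/def2-SVP, 15.0 kcal/mol at B3LYP/6-31G(d), 10.7 kcal/mol at M06-2X/6-311+G(d,p), 3.8 kcal/mol at PBE0-D3(BJ)/def2-SVP, 12.8 kcal/mol at ωB97X-D/6-311+G(d,p) and 10.4 kcal/mol at ωB97X-D/def2-SVP.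

The reaction energies belong to a separate question: where does the bicyclic product lie against the two separate reactants? The geometry's own level yields a reaction energy in electronic energy between the separate, relaxed molecules of the two sides at B3LYP-D3(BJ)/def2-SVP in the gas phase that comes to -27.8 kcal/mol. The single points begin with a reaction energy in electronic energy between the separate, relaxed molecules of the two sides at B3LYP/6-31G(d)//B3LYP-D3(BJ)/def2-SVP in the gas phase that comes to -20.1 kcal/mol. Next stands a reaction energy in electronic energy between the separate, relaxed molecules of the two sides at M06-2X/6-311+G(d,p)//B3LYP-D3(BJ)/def2-SVP in the gas phase that comes to -29.4 kcal/mol. Then comes a reaction energy in electronic energy between the separate, relaxed molecules of the two sides at PBE0-D3(BJ)/def2-SVP//B3LYP-D3(BJ)/def2-SVP in the gas phase that comes to -38.1 kcal/mol. The last two levels share a name up to the basis set, and the calculation finds a reaction energy in electronic energy between the separate, relaxed molecules of the two sides at ωB97X-D/6-311+G(d,p)//B3LYP-D3(BJ)/def2-SVP in the gas phase that comes to -29.8 kcal/mol and a reaction energy in electronic energy between the separate, relaxed molecules of the two sides at ωB97X-D/def2-SVP//B3LYP-D3(BJ)/def2-SVP in the gas phase that comes to -34.9 kcal/mol.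

There remain the shifts of the barrier against the geometry's own level, in the same order of levels. In electronic energy in the gas phase, the change from B3LYP-D3(BJ)/def2-SVP to B3LYP/6-31G(d)//B3LYP-D3(BJ)/def2-SVP raises the barrier, counted from the separated molecules, by 8.5 kcal/mol. In electronic energy in the gas phase, the change from B3LYP-D3(BJ)/def2-SVP to M06-2X/6-311+G(d,p)//B3LYP-D3(BJ)/def2-SVP raises the barrier, counted from the separated molecules, by 4.2 kcal/mol. In electronic energy in the gas phase, the change from B3LYP-D3(BJ)/def2-SVP to PBE0-D3(BJ)/def2-SVP//B3LYP-D3(BJ)/def2-SVP lowers the barrier, counted from the separated molecules, by 2.7 kcal/mol. In electronic energy in the gas phase, the change from B3LYP-D3(BJ)/def2-SVP to ωB97X-D/6-311+G(d,p)//B3LYP-D3(BJ)/def2-SVP raises the barrier, counted from the separated molecules, by 6.3 kcal/mol. In electronic energy in the gas phase, the change from B3LYP-D3(BJ)/def2-SVP to ωB97X-D/def2-SVP//B3LYP-D3(BJ)/def2-SVP raises the barrier, counted from the separated molecules, by 3.9 kcal/mol.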